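`[CH2:6]=[NH+:1][CH2-:9].Fc1c(F)c(F)c([C:8]#[CH:2])c(F)c1F`

What happens to this ring-forming reaction when the group on the alkyne is pentafluorophenyl in one case and 3-nitrophenyl in the other?

Only one group differs between the two reactions: the aryl ring on C8. Here is the pentafluorophenyl member as drawn, with labels on the reacting atoms: `[CH2:6]=[NH+:1][CH2-:9].Fc1c(F)c(F)c([C:8]#[CH:2])c(F)c1F>>Fc1c(F)c(F)c([C:8]2=[CH:2][CH2:6][NH:1][CH2:9]2)c(F)c1F`. The 3-nitrophenyl member uses the same partner, `C=[NH+][CH2-]`, and its alkyne is `C#Cc1cccc([N+](=O)[O-])c1`.

Let us read the drawing slowly. C8 and C2 are the two carbons of the triple bond. C2 carries a hydrogen and C8 carries the aryl ring. The partner is a chain of three heavy atoms, C6, N1 and C9, with the nitrogen in the middle and a carbon at each end. C6-C2 forms and C9-C8 forms, and these two new bonds close a ring of five atoms: C8, C2, C6, N1 and C9. The changed group sits directly on C8, an atom that gains a bond. C2, the other alkyne carbon, stands next to it and gains a bond as well.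

The opening question comes down to a few smaller ones, and the barrier is the natural place to start. Does it change at all when the group changes? Energies are given in electronic energy at ωB97M-V/def2-TZVP//B3LYP-D3(BJ)/def2-SVP in the gas phase, unless something else is named, and a barrier is counted from the separated molecules. For this pair of reactions, going from the pentafluorophenyl member to the 3-nitrophenyl member raises the barrier in electronic energy above the separated molecules at ωB97M-V/def2-TZVP//B3LYP-D3(BJ)/def2-SVP in the gas phase by 1.5 kcal/mol, from -2.2 kcal/mol to -0.7 kcal/mol.

Now we can look inside each transition state. Charges are IAO charges and bond orders are Wiberg bond orders in the IAO basis, at B3LYP-D3(BJ)/def2-SVP. Where on the path does each transition state stand? The transition state is early in both members. What does the bond at the carbon carrying the group look like in each member, C9-C8, and what then of C6-C2, the bond at the other alkyne carbon? And how do the charges on the reacting atoms compare, C8 among them? Several of these can be taken in one view: the two members are about the same in the mean share of their change in bond order that the two forming bonds have made, the charge on C6, the charge on C9, the charge on C8 and the synchronicity, all at the transition state.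

One reacting atom remains, the alkyne carbon that carries the hydrogen. The calculation places a charge of -0.20 e on C2 at the transition state of the pentafluorophenyl member, and a charge of -0.22 e on C2 at the transition state of the 3-nitrophenyl member.

Where does each reaction end? In both products the ring is closed, and a double bond joins C2 and C8. For the energy of that end point, the reaction energy in electronic energy between the separate, relaxed molecules of the two sides at ωB97M-V/def2-TZVP//B3LYP-D3(BJ)/def2-SVP in the gas phase for the pentafluorophenyl member, -88.8 kcal/mol, and that for the 3-nitrophenyl member, -88.5 kcal/mol, are about the same.

A last look at the two barriers goes to the level of the geometries: the barrier in electronic energy above the separated molecules at B3LYP-D3(BJ)/def2-SVP in the gas phase for the pentafluorophenyl member, -5.1 kcal/mol, is lower than that for the 3-nitrophenyl member, -3.6 kcal/mol.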